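How high is the barrier when one ring of each of these two molecules swings past the other? The neural network potential OrbMol v2 gave energies and geometries alike. Begin with the drawings, reading each one outward from the bond that turns. The first is `C[C@H](OC(=O)[NH:5][c:6]1n(C)n[cH:7][c:3]1-[c:4]1[c:1](F)ccc[cH:8]1)c1ccccc1Cl`, case A. Its bond C3-C4 joins a five-membered aromatic ring to a benzene ring. That five-membered ring holds two adjacent nitrogens, one of them carrying a methyl group. From C6 a carbamate nitrogen leads out to an ester, whose alkyl end is a stereocentre with a methyl group and a chlorine-bearing benzene ring. The second is `O=C1NC(=O)[C@H:13]([c:14]2ccc[cH:11][c:15]2-[c:16]2[cH:9]ccc[c:10]2F)N1`, case B. Its bond C15-C16 joins two benzene rings, and the carbon C14 carries a stereocentre that belongs to a five-membered ring with two nitrogens and two carbonyl groups. Each shows a biaryl-type turn through the plane. At the moving part, both drawings hold a benzene ring with one fluorine on one side of the bond and a ring with one substituent on the other. What differs there is that partner ring, five-membered in case A and six-membered in case B, and the atom it presents, nitrogen in one and carbon in the other. The molecules differ in more than the groups next to the axis. Take the first drawing and list its neighbours, then follow them through the turn. Of the four atoms beside the axis of case A, C1 bears a fluorine, C8 bears a hydrogen, C6 bears a nitrogen substituent and C7 bears a hydrogen. At the top of the barrier C6 of case A faces C8 and C7 faces C1. In the starting form the twist of one ring against the other of case A is about 40°, at the top of the barrier 10°, in the final form about 45°. Where C6 of case A passes C8, the nearest approach is H5···H8 at 2.19 Å. Now repeat the same reading on the second drawing. Around C15-C16 of case B, C14 bears a branched alkyl carbon, C11 bears a hydrogen, C10 bears a fluorine and C9 bears a hydrogen. Going through the plane brings C14 of case B past C9 and C11 past C10. The angle between the two ring planes of case B is about 65° in the starting form, 7° at the top of the barrier and about 70° in the final form. On the edge where C14 of case B faces C9, the closest contact at the top of the barrier is H13···H9 at 1.69 Å. That completes the geometry, and the energies come next. The potential was fitted to reproduce ωB97M-V/def2-TZVPD. Both molecules are counted on one scale. All is gas phase and electronic energy, with the starting minimum as the zero. The calculation gives a 2.4 kcal/mol barrier for case A and a barrier of 17.3 kcal/mol for case B. One starting conformer of each molecule was followed. Counted from the start, the final form of case A is 1.4 kcal/mol higher, and the second minimum of case B sits 1.8 kcal/mol above the first. Case B has the higher barrier, 14.9 kcal/mol above that of case A. Keep that figure beside the two contacts listed for the passage, and read it with one limit in mind. In each molecule one way over the top was computed, and more may exist.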